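`[CH:9]#[N+:6][S-:7].C[C:2](C)=[CH:3]c1cccc(Cl)c1>>C[C:2]1(C)[S:7][N:6]=[CH:9][C@H:3]1c1cccc(Cl)c1`

`[CH:9]#[N+:6][S-:7].C[C:2](C)=[CH:3]c1c(F)c(F)c(F)c(F)c1F>>C[C:2]1(C)[S:7][N:6]=[CH:9][C@@H:3]1c1c(F)c(F)c(F)c(F)c1F`

The two reactions drawn here belong to one class: read from left to right, each is a 1,3-dipolar cycloaddition of a nitrile sulfide to an alkene.

Both reactions start from one and the same nitrile sulfide, a chain of three atoms: C9 carries a hydrogen and a triple bond to N6, and N6 is bonded to S7. As drawn, N6 has a formal plus charge and S7 a formal minus charge. The alkene is built the same way in both reactions: C2 carries two methyl groups and is double-bonded to C3, and C3 carries one hydrogen and an aryl ring. In both reactions two bonds form in the same step, C9-C3 and S7-C2. Nothing is drawn as breaking outright. C3-C2 drops to a single bond, and C9-N6, drawn triple in the nitrile sulfide, is drawn double in the product.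

The one change is the aryl ring on C3. The 3-chlorophenyl member has a phenyl ring with one chlorine, meta to the ring carbon bonded to C3. The pentafluorophenyl member has fluorine on all five of the other ring carbons. The varied group sits directly on C3, an atom that gains a bond; its halogen atoms sit on the ring, away from the reacting atoms.

Each product is a neutral five-membered ring of three carbons, one nitrogen and one sulfur. Going round it, C2 is bonded to S7, S7 to N6, N6 by a double bond to C9, C9 to C3, and C3 to C2. C2 keeps its two methyl groups, and C3 keeps its hydrogen and its aryl ring.

A gap is called only where it is larger than 1.0 kcal/mol; no structure is optimised anew for the other kind of energy: geometries and harmonic frequencies are those of B3LYP-D3(BJ)/def2-SVP; either member's barrier starts from the separated molecules; the numbers compared are barriers at B3LYP-D3(BJ)/def2-SVP in the gas phase; 298.15 K and 1 atm, ideal gas, are the conditions of the free energies; from two separated molecules a barrier in free energy also counts the free motion that is lost when the two move as one at the saddle point, which the electronic energy leaves out.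

In electronic energy the barrier is 5.2 kcal/mol for the 3-chlorophenyl member and 6.0 kcal/mol for the pentafluorophenyl member; at 0.8 kcal/mol apart the two are too close to call.

The 3-chlorophenyl member comes to a barrier of 17.5 kcal/mol in free energy, the pentafluorophenyl member to one of 18.6 kcal/mol; between the two lies a gap of 1.1 kcal/mol, the 3-chlorophenyl member being the lower.

Between electronic energy and free energy the two barriers move by +12.3 kcal/mol (the 3-chlorophenyl member) and +12.6 kcal/mol (the pentafluorophenyl member); taken as the pentafluorophenyl member's barrier less the 3-chlorophenyl member's, the gap is +0.8 kcal/mol in electronic energy and +1.1 kcal/mol in free energy, a move of 0.3 kcal/mol.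

For the 522 pairs counted in this class, which 364 reactions make up, by size, the median move is 13.0 kcal/mol for a barrier and 0.5 kcal/mol for a gap, and eight gaps of ten move by 1.0 kcal/mol or less; among the 284 pairs with a called gap in electronic energy the order is the same in free energy for 229, the other way round for 1 and too close to call for 54; the count takes in this pair too.

As for a further pair of this class, take the gap in electronic energy as the estimate of the gap in free energy, usually to within 1.0 kcal/mol; a single barrier is another matter: its median move, 13.0 kcal/mol, is at least twice the gap's, 0.5 kcal/mol; what is counted is what the change of the kind of energy does to a pair's gap, not the error of the harmonic treatment.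

This pair's gap moves by 0.3 kcal/mol, within the allowance of 1.0 kcal/mol; too close to call in electronic energy, the pair's order is called in free energy: the 3-chlorophenyl member has the lower barrier.

How often such an estimate holds was counted on some computed cases of the class; for further cases it may hold less often.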